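Notes to self on the shift in `C=NC(=O)ON`, starting with what the drawing shows. The labelled form is `N[O:4][C:5](=O)[N:3]=[CH2:6]`. C5 is a carbonyl carbon. It carries its own doubly bonded oxygen, the single-bonded O4 and the nitrogen N3. O4 bears an amino group on its other side. N3 is doubly bonded to C6, a terminal methylene carbon with nothing but hydrogens on it. So the chain runs amino nitrogen, O4, C5, N3, C6, and the two ends that matter, O4 and C6, are separated by C5 and N3.

The product is `N[O:4][CH2:6][N:3]=[C:5]=O`. Here O4 sits on C6 and C5 is left with only N3 and the carbonyl oxygen, cumulated into an isocyanate end. Reading off the changes: C6-O4 forms and C5-O4 breaks. C6-N3 drops to a single bond, and C5-N3 rises to a double bond. The aminooxy group moves as a unit from C5 to C6, across N3. The amino group and the carbonyl oxygen keep their partners throughout.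

At the saddle point the reacting atoms O4, C5, N3 and C6 form a ring of four atoms. That is the whole step: one saddle point with a minimum on each side, all found by optimisation at B3LYP-D3(BJ)/def2-SVP. Every other level below is a single point on those structures.

Open questions before any number. How high is the climb through this four-atom ring? Which way does the reaction energy point? How much does the barrier move when the level changes?

Convention for what comes next: the level is B3LYP-D3(BJ)/def2-SVP in the gas phase and the energies are given in electronic energy, unless something else is named; a barrier is counted from the minimum at the reactant end of the path.

At the geometry's own level the calculation gives a 41.1 kcal/mol barrier in electronic energy above the minimum at the reactant end of the path at B3LYP-D3(BJ)/def2-SVP in the gas phase. Across the step it gives a reaction energy of -6.8 kcal/mol in electronic energy between the minima at the two ends of the path at B3LYP-D3(BJ)/def2-SVP in the gas phase.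

Now the same functional with the dispersion term left off. The calculation gives a 41.3 kcal/mol barrier in electronic energy above the minimum at the reactant end of the path at B3LYP/def2-SVP//B3LYP-D3(BJ)/def2-SVP in the gas phase, and going from B3LYP-D3(BJ)/def2-SVP to B3LYP/def2-SVP//B3LYP-D3(BJ)/def2-SVP, in electronic energy in the gas phase, moves the barrier, counted from the minimum at the reactant end of the path, by 0.2 kcal/mol, which counts as about the same. For the step as a whole this level yields a reaction energy of -6.8 kcal/mol in electronic energy between the minima at the two ends of the path at B3LYP/def2-SVP//B3LYP-D3(BJ)/def2-SVP in the gas phase.

Next functional, now with the other basis set. The calculation gives a 46.0 kcal/mol barrier in electronic energy above the minimum at the reactant end of the path at M06-2X/def2-TZVP//B3LYP-D3(BJ)/def2-SVP in the gas phase. Against the starting level, going from B3LYP-D3(BJ)/def2-SVP to M06-2X/def2-TZVP//B3LYP-D3(BJ)/def2-SVP, in electronic energy in the gas phase, raises the barrier, counted from the minimum at the reactant end of the path, by 5.0 kcal/mol. Across the step it gives a reaction energy of -7.3 kcal/mol in electronic energy between the minima at the two ends of the path at M06-2X/def2-TZVP//B3LYP-D3(BJ)/def2-SVP in the gas phase.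

Third functional, in that same basis set. The calculation gives a 44.3 kcal/mol barrier in electronic energy above the minimum at the reactant end of the path at ωB97M-V/def2-TZVP//B3LYP-D3(BJ)/def2-SVP in the gas phase. Across the step comes a reaction energy of -5.2 kcal/mol in electronic energy between the minima at the two ends of the path at ωB97M-V/def2-TZVP//B3LYP-D3(BJ)/def2-SVP in the gas phase. As for the barrier against the geometry's own level, going from B3LYP-D3(BJ)/def2-SVP to ωB97M-V/def2-TZVP//B3LYP-D3(BJ)/def2-SVP, in electronic energy in the gas phase, raises the barrier, counted from the minimum at the reactant end of the path, by 3.2 kcal/mol.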